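I start from what is drawn. The trifluoromethyl member is `FC(F)(F)[C:11](=[CH:7]/[CH:9]=[CH2:4])/[CH:10]=[CH:8]\[CH3:3]` and the phenyl member is `c1ccc([C:11](=[CH:7]/[CH:9]=[CH2:4])/[CH:10]=[CH:8]\[CH3:3])cc1`. I walk the chain: C3, C8, C10, C11, C7, C9, C4. That makes seven carbons. C3 is a methyl end and carries H3. C4 is a methylene end. H3 moves from one end to the other: H3-C4 forms and H3-C3 breaks. The double bonds shift along the chain too. C3-C8, C10-C11 and C7-C9 rise to a double bond. C8-C10, C11-C7 and C9-C4 drop to a single bond. The product as drawn is the same molecule as the reactant.

The one change is the group on C11. C11 sits in the middle of the chain, three bonds from C3 and three bonds from C4. Neither C11 nor its neighbours C10 and C7 gain or lose a bond to H3. I place the group further off, then.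

What would one expect from that? The forecaster pictured the seven carbons sharing a delocalized set of electrons in the transition state. It reasoned that the partly filled orbital would have almost no weight at C11. It argued that a group there should do little directly by conjugation. The forecaster thought that the phenyl group would conjugate with the planar triene in the reactant. It reasoned that the ring would be pushed out of coplanarity in the coiled transition state and would lose part of that stabilization. The forecaster reasoned that the trifluoromethyl group would have no such stabilization to lose. It thought, mistakenly, that inductive withdrawal would mildly help a hydrogen moving with some hydridic character; such a hydrogen would leave the chain electron-poor, so withdrawal would hinder it. The forecaster expected the trifluoromethyl member to have the lower barrier, and it guessed a definite gap between the two members.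

The level is ωB97M-V/def2-TZVP//B3LYP-D3(BJ)/def2-SVP in the gas phase and the energies are given in electronic energy, unless something else is named; a barrier is counted from the reactant at its lowest located minimum. Now the direction: the blind forecast that the trifluoromethyl member would have the lower barrier does not hold: the barrier in electronic energy above the reactant at its lowest located minimum at ωB97M-V/def2-TZVP//B3LYP-D3(BJ)/def2-SVP in the gas phase for the phenyl member, 27.2 kcal/mol, is lower than that for the trifluoromethyl member, 28.7 kcal/mol. The blind forecast of 1.5 kcal/mol for the gap by which the trifluoromethyl member would lie below the other, both barriers taken in electronic energy above the reactant at its lowest located minimum at ωB97M-V/def2-TZVP//B3LYP-D3(BJ)/def2-SVP in the gas phase, came out 3.0 kcal/mol too large. Going from one member to the other, the barrier in electronic energy above the reactant at its lowest located minimum at ωB97M-V/def2-TZVP//B3LYP-D3(BJ)/def2-SVP in the gas phase of the trifluoromethyl member lies 1.5 kcal/mol above that of the phenyl member.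

Now I look at each transition state. By bond order is meant the Wiberg bond order in the IAO basis, at B3LYP-D3(BJ)/def2-SVP. The moving atom is H3. I ask about H3-C3 and H3-C4 in each member in turn. At the transition state of the trifluoromethyl member, H3-C3 and H3-C4 are about equally far along. At the transition state of the phenyl member, H3-C3 and H3-C4 are about equally far along.

Next, the overall progress of the two members. The two members are about the same in the mean share of their change in bond order that the two forming and breaking bonds have made, the share of its change in bond order that H3-C4 has made, the share of its change in bond order that H3-C3 has made and the synchronicity, all at the transition state. Where on the path does the saddle point stand? The transition state is central in both members.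

Now the two ends of the step. The reaction energy in electronic energy between the separate, relaxed molecules of the two sides at ωB97M-V/def2-TZVP//B3LYP-D3(BJ)/def2-SVP in the gas phase for the phenyl member, 0.0 kcal/mol, and that for the trifluoromethyl member, 0.0 kcal/mol, are about the same.

One check remains, at the level of the geometries. The barrier in electronic energy above the reactant at its lowest located minimum at B3LYP-D3(BJ)/def2-SVP in the gas phase for the phenyl member, 20.8 kcal/mol, and that for the trifluoromethyl member, 21.1 kcal/mol, are about the same.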